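I start from the drawing. The first reaction is `C[C:7]([CH:9]=[CH2:8])=[CH2:5].Brc1ccc(C[CH:2]=[O:4])cc1>>C[C:7]1=[CH:9][CH2:8][O:4][C@@H:2](Cc2ccc(Br)cc2)[CH2:5]1`. The diene is `[CH2:8]=[CH:9][C:7](=[CH2:5])C`, and its two methylene ends are C5 and C8. C7 carries the methyl group. The aldehyde is `[O:4]=[CH:2]Cc1ccc(Br)cc1`. C2 is its carbonyl carbon and O4 is its oxygen. C2 carries one hydrogen and a methylene, and that methylene carries the 4-bromophenyl ring. The second aldehyde is `[O:4]=[CH:2]CF`. Here the same methylene carries a fluorine. The diene stays as it is. So the change is one group, and it stands on the atom next to C2.

Two bonds must form: C5-C2 and C8-O4. C2-O4 drops to a single bond. C7-C9 rises to a double bond. C5-C7 and C9-C8 each drop to a single bond. The product holds a ring of six atoms.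

What would one expect from that one change? The forecaster reasoned that fluorine would pull electron density out of the carbonyl through the sigma framework. It expected C2 to become a better electrophile that way. It judged the 4-bromophenyl group to be only a mild pull at that distance. It also thought the compact fluoromethyl group would suit the endo arrangement at a smaller cost than the benzyl group. The forecaster concluded that the fluoro member would have the lower barrier. It guessed a size for the gap as well.

The setting, unless another is named: electronic energy, ωB97M-V/def2-TZVP//B3LYP-D3(BJ)/def2-SVP, the gas phase, with a barrier measured from the separated molecules. The blind forecast that the fluoro member would have the lower barrier holds: the barrier in electronic energy above the separated molecules at ωB97M-V/def2-TZVP//B3LYP-D3(BJ)/def2-SVP in the gas phase for the fluoro member, 20.8 kcal/mol, is lower than that for the 4-bromophenyl member, 24.4 kcal/mol.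

I want the gap itself. The barrier in electronic energy above the separated molecules at ωB97M-V/def2-TZVP//B3LYP-D3(BJ)/def2-SVP in the gas phase of the fluoro member lies 3.6 kcal/mol below that of the 4-bromophenyl member. Concerning that figure, the blind forecast of 2.5 kcal/mol for the gap by which the fluoro member would lie below the other, both barriers taken in electronic energy above the separated molecules at ωB97M-V/def2-TZVP//B3LYP-D3(BJ)/def2-SVP in the gas phase, came out 1.1 kcal/mol too small, which counts as a hit.

Now I look at the two transition states. The change stands on the methylene beside C2. The bond to ask about now is C5-C2. The calculation has lengths of 2.03 Å for C5-C2 and 2.07 Å for C8-O4 at the transition state of the 4-bromophenyl member. Beside them stand lengths of 2.01 Å for C5-C2 and 2.11 Å for C8-O4 at the transition state of the fluoro member. I also need progress along each bond. The bond orders are of Wiberg's kind, in the IAO basis, at B3LYP-D3(BJ)/def2-SVP. The two members are about the same in the C5-C2 distance, the share of its change in bond order that C5-C2 has made and the share of its change in bond order that C8-O4 has made, all at the transition state.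

I move to the oxygen end of the ring. C8-O4 at the transition state of the 4-bromophenyl member, 2.07 Å, is shorter than that bond at the transition state of the fluoro member, 2.11 Å. Which of the two new bonds has come further in the fluoro member? C5-C2 is further along than C8-O4 at the transition state of the fluoro member.

Where does each step end? The reaction energy in electronic energy between the separate, relaxed molecules of the two sides at ωB97M-V/def2-TZVP//B3LYP-D3(BJ)/def2-SVP in the gas phase for the 4-bromophenyl member, -29.4 kcal/mol, is higher than that for the fluoro member, -30.6 kcal/mol.

Last, I take the energies at the level of the geometries. The barrier in electronic energy above the separated molecules at B3LYP-D3(BJ)/def2-SVP in the gas phase for the 4-bromophenyl member, 18.5 kcal/mol, is higher than that for the fluoro member, 14.1 kcal/mol.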